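The forecaster judged this pairing to be a reluctant one from the moment the two structures came up. The step as drawn, with its atom labels, is `[N-:8]=[N+:3]=[O:1].CCOC(=O)C[C:7]#[CH:5]>>CCOC(=O)C[c:7]1[n:8][n:3][o:1][cH:5]1`. The step drawn here, read from left to right, is a 1,3-dipolar cycloaddition of nitrous oxide to an alkyne. Partner A is `[N-:8]=[N+:3]=[O:1]`, which bears O1, N3 and N8, and partner B is `[CH:5]#[C:7]CC(=O)OCC`, which bears C5 and C7.

Reading the drawing, partner A is a chain of three atoms, with O1 at one end, N3 in the middle and N8 at the other end. Partner B ends in a triple bond between C5 and C7. C5 carries a hydrogen, and C7 carries the methylene that leads to the ethyl ester. Two bonds form, O1-C5 and N8-C7. They close a five-membered ring that runs C5, O1, N3, N8, C7 and back to C5. The ester group stays outside that ring on its methylene arm.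

The forecaster reasoned that nitrous oxide would be a very poor dipole. It argued that the strongly bound linear frame would have to bend a great deal to reach the ring. It assumed that the saturated carbon would shield the triple bond from the pull of the ester group. The forecaster concluded that the barrier should stand above those of easier dipoles.

On the new bonds, the forecaster reasoned that N8 would be the softer and more nucleophilic end, but was probably mistaken on the second count, as the more nucleophilic end of nitrous oxide is usually taken to be the oxygen. It expected N8 to bond to C7, with N8-C7 the more advanced bond. It expected the harder oxygen end to lag in its bond to C5. The forecaster judged that the barrier and the bending should put the transition state in the middle of the path. It pictured both bonds as partly formed there.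

Now for the calculation. On the energies, unless the sentence names something else, read every energy as enthalpy at ωB97M-V/def2-TZVP on geometries from B3LYP-D3(BJ)/def2-SVP in the gas phase and every barrier as measured from the separated molecules. The path runs in one stage. The calculation opens with a barrier of 23.3 kcal/mol above the separated molecules, in electronic energy at B3LYP-D3(BJ)/def2-SVP in the gas phase. The figure to judge is a barrier of 28.7 kcal/mol above the separated molecules, in enthalpy at ωB97M-V/def2-TZVP//B3LYP-D3(BJ)/def2-SVP in the gas phase. The blind forecast of 27.0 kcal/mol for the barrier in enthalpy above the separated molecules at ωB97M-V/def2-TZVP//B3LYP-D3(BJ)/def2-SVP in the gas phase turned out 1.7 kcal/mol too low, which counts as a hit. The far end of the path brings a reaction energy that comes to -45.3 kcal/mol between the separate, relaxed molecules of the two sides, in enthalpy at ωB97M-V/def2-TZVP//B3LYP-D3(BJ)/def2-SVP in the gas phase.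

The energy of the saddle point can also be split up by partner. The electronic distortion energy of partner B at B3LYP-D3(BJ)/def2-SVP in the gas phase, 9.2 kcal/mol, is smaller than that of partner A, 29.9 kcal/mol. Set against that is an electronic interaction energy of -15.7 kcal/mol between the two distorted partners at the transition state at B3LYP-D3(BJ)/def2-SVP in the gas phase.

Next come the bond lengths at the saddle point. The optimised structure has N8-C7 at 2.06 Å at the transition state. The forecast of 2.05 Å for N8-C7 turned out 0.01 Å too short, which counts as a hit. On the oxygen side, the computed geometry has O1-C5 at 2.11 Å. The forecast of 2.30 Å for O1-C5 turned out 0.19 Å too long. For scale, the finished ring has N8-C7 at 1.38 Å at the product end of the path and O1-C5 at 1.33 Å.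

How far have the bonds come? Charges are IAO charges and bond orders are Wiberg bond orders in the IAO basis, at B3LYP-D3(BJ)/def2-SVP. The new bonds stand at an N8-C7 bond order of 0.36 at the transition state and an O1-C5 bond order of 0.30. Inside the partners, the same point has an O1-N3 bond order of 1.43, an N3-N8 bond order of 2.13 and a C5-C7 bond order of 2.48. Charge has moved as well: partner A has taken up 0.10 e of charge at the transition state, and partner B has given up 0.10 e of charge at the transition state. On progress, N8-C7 has made 29% of its change in bond order at the transition state, and O1-C5 has made 25% of its change in bond order. The two forming bonds have made 27% of their change in bond order on average. Next to that figure stands a synchronicity of 0.92 at the transition state. The blind forecast that the transition state would be central does not hold: this is an early transition state.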